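Notes on the bridged ketone. Start at the reactant end of the path, with the reaction as drawn: `CC(C)C[C:9]1=[C:2](Cl)[C@@H:4]2CC[C@H:6]1[C:1]2=[O:7]>>CC(C)C[C:9]1=[CH:6]CC[CH:4]=[C:2]1Cl.[C-:1]#[O+:7]`.

As drawn, from left to right, this step is a cheletropic loss of carbon monoxide from a cyclic ketone to a diene.

Read the reactant atom by atom. A six-membered ring runs C9, C2, C4, two methylene carbons, C6, and back to C9. C2-C9 is its double bond. C2 carries the chlorine and C9 carries the isobutyl group. C1 is the carbonyl carbon, double-bonded to O7, and it spans the ring from C4 to C6 as a one-atom bridge. That bridge closes two five-membered rings: C1, C4, C2, C9, C6 on one side, and C1, C4, the two methylene carbons, C6 on the other.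

Two bonds break, C4-C1 and C6-C1, and no new bond forms. In the ring, C4-C2 rises to a double bond, C9-C6 rises to a double bond, and C2-C9 drops to a single bond. C1 leaves with O7 as `[C-:1]#[O+:7]`, and the ring that remains is `CC(C)C[C:9]1=[CH:6]CC[CH:4]=[C:2]1Cl`, with the chlorine still on C2. C1-O7 is a double bond in the ketone and a triple bond in the carbon monoxide. C4 is bonded to the chlorine-bearing C2 and C6 to the isobutyl-bearing C9, so the two breaking bonds differ as drawn.

Two conventions for these notes. What follows is electronic energy at B3LYP-D3(BJ)/def2-SVP in the gas phase, with each barrier counted from the minimum at the reactant end of the path, wherever nothing else is named. The charges are IAO charges and the bond orders are of Wiberg's kind, in the IAO basis.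

Now to C1, where the two breaking bonds meet: at 2% of the stretch of the path in which the bonds change, the electronic energy at B3LYP-D3(BJ)/def2-SVP in the gas phase is 8.4 kcal/mol above the minimum at the reactant end of the path, with C4-C1 at 1.62 Å (bond order 0.85), C6-C1 at 1.63 Å (0.86).

With C4 and C6 distinct, do C4-C1 and C6-C1 go one after the other, or as a pair? Along the path C6-C1 and C4-C1 change together. The path has a single stage. Bond by bond, C4-C1 reaches half of its change at 44% of the stretch of the path in which the bonds change, and C6-C1 reaches half of its change at 43% of that stretch.

How high is the saddle point on this path? The calculation gives a 33.6 kcal/mol barrier above the minimum at the reactant end of the path, in electronic energy at B3LYP-D3(BJ)/def2-SVP in the gas phase. Beside it, the computed path has a 36.8 kcal/mol barrier above the minimum at the reactant end of the path, in electronic energy at ωB97M-V/def2-TZVP//B3LYP-D3(BJ)/def2-SVP in the gas phase.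

Where does the transition state lie? 48% of the stretch of the path in which the bonds change lies before the transition state. Judged by how far the bond changes have come at the transition state, 56% on average (under 40% early, over 60% late), the transition state is central; the per cent of the stretch says where it lies on the way, which is another measure.

How do C6-C1 and C4-C1 stand against each other there? At the transition state, C6-C1 and C4-C1 are about equally far along.

Look again at C4-C1 and C6-C1: at 97% of the stretch of the path in which the bonds change, the electronic energy at B3LYP-D3(BJ)/def2-SVP in the gas phase is 18.6 kcal/mol above the minimum at the reactant end of the path, with C4-C1 at 2.63 Å (bond order 0.05), C6-C1 at 2.63 Å (0.06).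

From the point at 97% of that stretch the energy has 11.4 kcal/mol yet to fall to the minimum at the product end of the path. The calculation finds a 7.2 kcal/mol reaction energy between the minima at the two ends of the path, in electronic energy at B3LYP-D3(BJ)/def2-SVP in the gas phase.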